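Question: what does "the barrier" mean for the cycloaddition of `[CH2:4]=[CH:3]/[CH:2]=[CH:6]/F` with `C[N:5]=[O:1]`, and how does its value depend on the kind of energy and on the starting point of the count?

As drawn, C6 of the diene carries a fluorine atom, C4 is a bare methylene end, and N5 of the nitroso partner carries a methyl group next to O1. C4-N5 forms and C6-O1 forms. C3-C2 rises to a double bond, while C3-C4, C2-C6 and N5-O1 drop to single bonds. The product `C[N:5]1[CH2:4][CH:3]=[CH:2][C@@H:6](F)[O:1]1` contains a ring of six atoms, with fluorine and O1 both on C6.

The forecaster reasoned that the nitrogen-oxygen pi bond is weak and polarized, and that a nitroso group should therefore add to a simple diene over a low barrier. It expected the fluorine to slow the step slightly by pulling density out of the diene. The forecaster argued that trading this weak pi bond and a carbon-carbon pi bond for two sigma bonds should release much energy, and that fluorine and oxygen on the same saturated carbon should stabilise the product further.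

The convention comes next: energies are given in electronic energy at ωB97M-V/def2-TZVP//B3LYP-D3(BJ)/def2-SVP in the gas phase, unless something else is named, and a barrier is counted from the separated molecules. For the endo saddle point the calculation gives a barrier in electronic energy above the separated molecules at ωB97M-V/def2-TZVP//B3LYP-D3(BJ)/def2-SVP in the gas phase that comes to 12.9 kcal/mol. On the height, the blind forecast of 13.0 kcal/mol for the barrier in electronic energy above the separated molecules at ωB97M-V/def2-TZVP//B3LYP-D3(BJ)/def2-SVP in the gas phase lies 0.1 kcal/mol over the calculated value and counts as a hit. The product side is reached with a -42.4 kcal/mol reaction energy in electronic energy between the separate, relaxed molecules of the two sides at ωB97M-V/def2-TZVP//B3LYP-D3(BJ)/def2-SVP in the gas phase. The blind forecast of -33.0 kcal/mol for the reaction energy in electronic energy between the separate, relaxed molecules of the two sides at ωB97M-V/def2-TZVP//B3LYP-D3(BJ)/def2-SVP in the gas phase lies 9.4 kcal/mol over the calculated value.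

Now the kind of energy is varied. With zero-point energy included, the same saddle point has a barrier in electronic energy with zero-point energy above the separated molecules at ωB97M-V/def2-TZVP//B3LYP-D3(BJ)/def2-SVP in the gas phase that comes to 15.6 kcal/mol. The enthalpy version is a barrier in enthalpy above the separated molecules at ωB97M-V/def2-TZVP//B3LYP-D3(BJ)/def2-SVP in the gas phase that comes to 14.4 kcal/mol. Next comes a barrier in free energy (harmonic, 1 atm) above the separated molecules at ωB97M-V/def2-TZVP//B3LYP-D3(BJ)/def2-SVP in the gas phase that comes to 28.2 kcal/mol. Treating the low modes differently leaves a barrier in free energy (low modes after Grimme, 1 atm) above the separated molecules at ωB97M-V/def2-TZVP//B3LYP-D3(BJ)/def2-SVP in the gas phase that comes to 28.4 kcal/mol. The standard state of a free energy is the reference concentration or pressure assigned to every species, a molar one being the usual choice for dissolved species. With that state one obtains a barrier in free energy (low modes after Grimme, 1 M) above the separated molecules at ωB97M-V/def2-TZVP//B3LYP-D3(BJ)/def2-SVP in the gas phase that comes to 26.5 kcal/mol.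

Finally the starting point is moved to the complex, which yields a barrier in electronic energy above the complex of the two partners at ωB97M-V/def2-TZVP//B3LYP-D3(BJ)/def2-SVP in the gas phase that comes to 13.4 kcal/mol.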